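How far along its path does the saddle point lie in `O=[S:1]1(=O)[CH2:5][C:7](c2cccnc2)=[C:9](C(F)(F)F)[CH2:2]1>>O=[S:1]=O.FC(F)(F)[C:9]([C:7](c1cccnc1)=[CH2:5])=[CH2:2]`, and does that go with the other steps of its kind?

Start with the bonds that have to change. C5-S1 breaks and C2-S1 breaks. Those are the two bonds lost, and no pair of atoms that stood apart in the reactant ends up newly bonded. Now look at the molecules that carry them. The reactant is `O=S1(=O)CC(c2cccnc2)=C(C(F)(F)F)C1`, and on the right stand `O=S=O` and `C=C(C(=C)C(F)(F)F)c1cccnc1`.

As drawn, from left to right, this step is a cheletropic loss of sulfur dioxide from a 3-sulfolene to a diene.

Walk round the ring of the reactant. It is a five-membered ring of one sulfur atom and four carbon atoms. By label, S1 is joined to C5, C5 to C7, C7 to C9, C9 to C2, and C2 back to S1. S1 carries two oxygen atoms, each doubly bonded, and these stay on it: the small product is S1 with the same two oxygens. C5 and C2 are methylene carbons, each with two hydrogens, and each is bonded directly to the sulfur. C7 and C9 are the two ends of the ring's carbon-carbon double bond, and neither carries a hydrogen. C7 bears a pyridine ring, joined through a ring carbon meta to the ring nitrogen. C9 bears the trifluoromethyl group. The two substituents therefore stand on neighbouring atoms, and each has one methylene carbon beside it: the pyridine ring is next to C5, the trifluoromethyl group is next to C2.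

Now follow the carbon skeleton from left to right across the arrow. C5-C7 rises to a double bond. C9-C2 rises to a double bond. C7-C9 drops to a single bond. The ring is open in the product, and the four carbons form a chain running C5, C7, C9, C2. C5 and C2 are now the methylene ends of that chain, each with its two hydrogens. The pyridine ring is still on C7, and the trifluoromethyl group is still on C9, so the two groups sit on the two inner carbons of the diene.

A bond's progress is the share made of its change in Wiberg bond order from end to end of the path; the energies, electronic, in the gas phase, at B3LYP-D3(BJ)/def2-SVP, count from the minimum at the reactant end of the path. 19.9 kcal/mol is the barrier, +0.2 kcal/mol the reaction energy. The saddle point has C5-S1 at 2.19 Å (bond order 0.41) and C2-S1 at 2.43 Å (bond order 0.29). On the mean the two breaking bonds have come 54% of their way at the saddle point; the 408 steps of its class computed alike show a median of 54%, eight of ten between 50% and 58%: this step lies inside that span. Cut in two at their median reaction energy, +1.1 kcal/mol, these steps stand so: the half with the lower reaction energies has its saddle points at a median of 54%, the other half at 55%: within a point of each other: in this class the two halves do not part; this step is of the half with the lower reaction energies. Taken class by class, 87 classes computed alike: the classes' saddle points lie at a median of 27% in the third with the most downhill median reaction energies (-107.9 kcal/mol to -31.5 kcal/mol), 39% in the middle third, 51% in the third at the uphill end (-9.5 kcal/mol to +39.7 kcal/mol); this step's class, at +1.1 kcal/mol, belongs to the last third; for related steps textbooks know this direction, the more downhill the earlier the saddle point, as the Hammond postulate. Within 4 points of the median of this step's class: there lie eight of ten or more of its steps, and so much a next step of the class has to allow for. A basis as small as def2-SVP describes oxidised sulfur poorly. On the same geometries the more reliable ωB97M-V/def2-TZVP gives this step a barrier of 34.1 kcal/mol and a reaction energy of +12.0 kcal/mol. At ωB97M-V/def2-TZVP the median reaction energy for this step's class would be about +14 kcal/mol in place of +1.1 kcal/mol.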